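Hydrogen member: `[CH:6]#[N+:5][CH2-:4].CCS[CH:3]=[CH2:2]>>CCS[C@H:3]1[CH:6]=[N:5][CH2:4][CH2:2]1`

Ethyl member: `CC[C:6]#[N+:5][CH2-:4].CCS[CH:3]=[CH2:2]>>CCS[C@H:3]1[C:6](CC)=[N:5][CH2:4][CH2:2]1`

One class holds both reactions shown: taken from left to right as drawn, either one is a 1,3-dipolar cycloaddition of a nitrile ylide to an alkene.

The single change between the two structures lies at C6: the hydrogen member has a hydrogen atom on this carbon, the ethyl member an ethyl group. The left-hand side of each reaction holds two molecules. One is the nitrile ylide, a chain of C6, N5 and C4 in which C6 is triply bonded to the positively charged nitrogen N5 and C4 is a methylene end with the formal negative charge. The other is the alkene ethyl vinyl sulfide, whose double bond joins C3, the carbon bearing sulfur, to the terminal carbon C2. Each right-hand side is one uncharged molecule, a five-membered ring that contains one nitrogen atom. Two bonds form in both reactions: C6-C3 and C4-C2 are new and close the ring. C3-C2 drops to a single bond, and the carbon-nitrogen triple bond of the ylide stands as a double bond in the ring. On the left-hand side the changed group stands directly on C6, an atom whose bonds change, at the end of the ylide chain. On the right-hand side it stands on that atom as a ring carbon, bonded to C3 and doubly bonded to N5.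

Either member's reaction energy is a difference between the separate, relaxed molecules of the two sides: right-hand side less left-hand side; neither the kind of energy nor the level changes: each number is an electronic reaction energy at B3LYP-D3(BJ)/def2-SVP; reactants and products keep their gas-phase structures, and the solvent model is applied to these in a single-point calculation; lower means further towards the negative; at 1.0 kcal/mol or less apart, two reaction energies are too close to call.

The reaction energies in the gas phase are -70.3 kcal/mol (the hydrogen member) and -72.1 kcal/mol (the ethyl member), so that the ethyl member lies 1.8 kcal/mol lower.

In a conductor-like polarizable continuum model of acetonitrile the hydrogen member shows a reaction energy of -69.4 kcal/mol, the ethyl member one of -71.3 kcal/mol: a difference of 1.9 kcal/mol, and the ethyl member lies lower.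

Subtracting the hydrogen member's reaction energy from the ethyl member's gives the energy of a formal exchange: the ethyl member's reaction forwards, the hydrogen member's backwards.

The step from the gas phase to the conductor-like model of acetonitrile changes the reaction energy of the hydrogen member by +0.9 kcal/mol and that of the ethyl member by +0.8 kcal/mol; that takes the difference from -1.8 kcal/mol to -1.9 kcal/mol: a change of 0.1 kcal/mol.

From 315 reactions of this class 328 pairs were formed and counted: the median shift of a reaction energy is 0.5 kcal/mol in size, the median change of a difference 0.4 kcal/mol; eight in ten differences change by 0.7 kcal/mol or less; a lower member can be named in the gas phase in 225 pairs: in the conductor-like model of acetonitrile the same member is lower in 216, the other in none, and the call is too close in 9; this pair is one of the pairs counted for the class.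

Looking ahead to the next pair of this class, the difference in the conductor-like model of acetonitrile can be put equal to the one in the gas phase, a rule that is off by 0.7 kcal/mol or less eight times out of ten; the ranking is kept in 216 of 225 ranked pairs; single reaction energies are shifted more, but less than twice as much: 0.5 kcal/mol against 0.4 kcal/mol in the median; the accuracy of the continuum model is not what these counts test.

This pair's own difference changes by 0.1 kcal/mol between the two settings, within the rule's 0.7 kcal/mol; and the ethyl member keeps the lower reaction energy from the gas phase to the conductor-like model of acetonitrile.

How often such an estimate holds was counted on some computed cases of the class; for further cases it may hold less often.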